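A: The forecaster could see the structures, the bonds that change, the level, the medium and what was asked. It could not see any number of the calculation. The step: `c1c(Cl)cc(cc1Cl)[C@@H](CO)[N:4](CCN(C)c1nc2c([nH]1)ccc(n2)Cl)CCC[CH2:7][Br:5]>>c1([nH]c2c(n1)nc(cc2)Cl)N(CC[N+:4]1([C@@H](c2cc(Cl)cc(Cl)c2)CO)[CH2:7]CCC1)C.[Br-:5]`.

B: What do the drawn structures offer?

A: N4 carries a four-carbon chain that stops at C7, and C7 bears Br5. N4-C7 forms and C7-Br5 breaks. The product carries a five-membered ring and a positive nitrogen, beside bromide.

B: What class of step is that?

A: As drawn, the step is a ring closure in which an amine displaces bromide from its own chain.

B: How did the forecaster reason toward a barrier?

A: The forecaster reasoned that the transition state must pay for charge separation in the gas phase. The forecaster pictured a late transition state with the carbon-bromine bond stretched.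

B: What should lower that cost?

A: The forecaster argued that the tether would hold the nucleophile close. It expected bromide to leave well from an unhindered primary carbon. The forecaster thought the electron-poor aryl group would slightly reduce the donor strength of the nitrogen.

B: And the hydroxyl group?

A: The forecaster thought its hydrogen could form a weak contact with the departing bromide and stabilise the growing charge. Part of that contact might be present in the reactant minimum, the forecaster reasoned.

B: What did it commit to?

A: The forecaster concluded that these effects would balance at one value for the barrier. It expected a stretched C7-Br5 and a fairly short forming N4-C7 because of the late, charge-separated character.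

B: What stands behind the numbers?

A: The neural network potential OrbMol v2 gave energies and geometries. The scale is gas-phase electronic energy, from the starting minimum.

B: How do reactant and products compare?

A: The ring closure comes with a reaction energy of 1.4 kcal/mol between the two end minima, where the products lie together as an ion pair.

B: And the climb?

A: The step has a barrier of 25.6 kcal/mol. The blind forecast of 24.0 kcal/mol for the barrier turned out 1.6 kcal/mol too low. A single starting conformer stands behind the barrier.

B: Which quantities describe the two bonds at the transition state?

A: GFN2-xTB yielded the bond orders, of Wiberg's kind. The saddle point shows an N4-C7 bond order of 0.30 at the saddle point and a C7-Br5 bond order of 0.55.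

B: And the lengths? Take the breaking bond.

A: The optimised structures show C7-Br5 of length 1.96 Å in the path's first minimum and C7-Br5 measuring 2.51 Å at the saddle point. The guess of 2.55 Å for C7-Br5 turned out 0.04 Å too long.

B: The new bond?

A: The computed structures have an N4-C7 length of 1.54 Å at the product end of the path and N4-C7 measuring 2.11 Å in the transition structure. The guess of 2.05 Å for N4-C7 proved 0.06 Å too short. The potential imitates ωB97M-V with def2-TZVPD. The uphill reaction energy belongs to the gas phase. A polar solvent stabilises the ammonium and bromide ions, and there such a ring closure runs downhill.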